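`C=C[N:1]=[N+:2]=[N-:6].CCC(=O)/[CH:9]=[CH:4]/C`

Two bonds have to be made: N1-C9 and N6-C4. No bond is drawn as broken outright. N1-N2 drops to a single bond. C9-C4 drops to a single bond. N2-N6 is drawn double in the reactant and in the product. I write the step out so that I can check each of these against the drawing: `C=C[N:1]=[N+:2]=[N-:6].CCC(=O)/[CH:9]=[CH:4]/C>>C=C[N:1]1[N:2]=[N:6][C@H:4](C)[C@H:9]1C(=O)CC`

As drawn, from left to right, this step is a 1,3-dipolar cycloaddition of an azide to an alkene.

I take the reactants one at a time. One is `C=C[N:1]=[N+:2]=[N-:6]`. N1 carries the vinyl group, N2 stands in the middle of the chain of three nitrogens, and N6 is the terminal atom. N2 has the formal positive charge and N6 the formal negative charge. The other is `CCC(=O)/[CH:9]=[CH:4]/C`. C9 carries the carbonyl group with its ethyl chain. C4 carries the methyl group. The double bond joins C9 and C4.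

Now the product, `C=C[N:1]1[N:2]=[N:6][C@H:4](C)[C@H:9]1C(=O)CC`. I count its ring and get five atoms: N1, N2, N6, C4 and C9. N1 is bonded to N2 and C9. N6 is bonded to N2 and C4. C4 is bonded to C9. The vinyl group stays on N1, the carbonyl group stays on C9, and the methyl group stays on C4. I have what I need from the drawing.

Now the path itself, and I fix my conventions for it. Barriers are counted from the complex of the two partners; unless something else is named they are given in electronic energy, in the gas phase, at B3LYP-D3(BJ)/def2-SVP. Likewise, the charges are IAO charges and the bond orders are of Wiberg's kind, in the IAO basis. The path runs in one stage.

Where does the transition state lie? The transition state comes at 44% of the stretch of the path in which the bonds change.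

How far have the bond changes come there? Judged by how far the bond changes have come at the transition state, 36% on average (under 40% early, over 60% late), the transition state is early; the per cent of the stretch says where it lies on the way, which is another measure.

The reacting atoms form a ring of five atoms at the transition state, and the carbonyl group on C9 is s-trans.

How high is the climb to it? The calculation gives an 18.8 kcal/mol barrier in electronic energy above the complex of the two partners at B3LYP-D3(BJ)/def2-SVP in the gas phase. Beside it stands a 23.6 kcal/mol barrier in electronic energy above the complex of the two partners at ωB97M-V/def2-TZVP//B3LYP-D3(BJ)/def2-SVP in the gas phase.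

I move on along the path and keep my eye on N1, C9, N6 and C4. How long are N1-C9 and N6-C4 at the next point I pick? 51% into the stretch of the path in which the bonds change, the electronic energy at B3LYP-D3(BJ)/def2-SVP in the gas phase stands at 18.3 kcal/mol above the complex of the two partners; N1-C9 is 2.10 Å long (bond order 0.38), N6-C4 is 1.99 Å long (0.49).

What do N1-C9 and N6-C4 look like at my final point? 99% into that stretch the energy stands at -10.6 kcal/mol; N1-C9 is 1.58 Å long (bond order 0.88), N6-C4 is 1.52 Å long (0.95). At 99% of that stretch the path is not yet at its end: the energy there lies 8.3 kcal/mol above the minimum at the product end of the path. I close with a reaction energy of -18.9 kcal/mol in electronic energy between the minima at the two ends of the path at B3LYP-D3(BJ)/def2-SVP in the gas phase.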